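Two reactions to keep side by side: `Cc1ccc([C:2]#[C:8][CH2:5][N+:9](C)(C)[O-:6])cc1>>Cc1ccc([C:2](=[C:8]=[CH2:5])[O:6][N:9](C)C)cc1` and `C[N+:9](C)([O-:6])[CH2:5][C:8]#[C:2]c1ccc(C#N)cc1>>C[N:9](C)[O:6][C:2](c1ccc(C#N)cc1)=[C:8]=[CH2:5]`.

The two reactions shown share their class: either one, taken from left to right as drawn, is a [2,3] shift of propargylamine N-oxides to O-allenyl hydroxylamines.

Same in both: one molecule stands on the left-hand side, one stands on the right-hand side, and the same five atoms carry the bond changes, namely C2, C8, C5, O6 and N9. On the left, in either member, C2 and C8 are joined by a triple bond, C8 is bonded to the methylene carbon C5, and C5 is bonded to N9. N9 also bears two methyl groups and O6, with a formal positive charge on N9 and a formal negative charge on O6.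

On the right, C2-O6 is a new bond and C5-N9 is lost, which leaves O6 as the link between C2 and N9. C2-C8 drops to a double bond and C8-C5 rises to a double bond, giving C2, C8 and C5 two double bonds in a row. The formal charges on N9 and O6 are gone.

The one group changed is the one on C2: a 4-methylphenyl ring in the 4-methylphenyl member, a 4-cyanophenyl ring in the 4-cyanophenyl member. On both sides of each reaction this ring is bonded directly to C2, an atom whose bonds change. The part that actually differs, a methyl group in one member and a cyano group in the other, stands further off, on the ring carbon para to the one bonded to C2.

Lower means more negative or less positive, and a lower member is named only where the two differ by more than 1.0 kcal/mol; for both members the reaction energy is taken between the reactant and the product, each at its lowest located minimum, right-hand side less left-hand side; the structures of reactants and products were optimised once, at B3LYP-D3(BJ)/def2-SVP, and both levels use them; gas phase and electronic energy are common to the four reaction energies.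

At M06-2X/def2-TZVP the 4-methylphenyl member shows a reaction energy of -10.2 kcal/mol, the 4-cyanophenyl member one of -12.5 kcal/mol: the 4-cyanophenyl member is lower in reaction energy by 2.3 kcal/mol.

Taken at ωB97M-V/def2-TZVP, the reaction energy is -12.5 kcal/mol in the 4-methylphenyl member's case and -14.9 kcal/mol in the 4-cyanophenyl member's; the 4-cyanophenyl member's reaction energy is the lower of the two, by 2.4 kcal/mol.

Subtracting the 4-methylphenyl member's reaction energy from the 4-cyanophenyl member's gives the energy of a formal exchange: the 4-cyanophenyl member's reaction forwards, the 4-methylphenyl member's backwards.

The shifts from M06-2X/def2-TZVP to ωB97M-V/def2-TZVP are -2.3 kcal/mol (the 4-methylphenyl member) and -2.4 kcal/mol (the 4-cyanophenyl member): the difference goes from -2.3 kcal/mol to -2.4 kcal/mol, a change of 0.1 kcal/mol.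

For this class the count runs over 46 pairs, which draw on 36 reactions: a reaction energy shifts by 1.0 kcal/mol in the median, a difference by 0.1 kcal/mol (sizes only); eight in ten differences change by 0.3 kcal/mol at most; a lower member can be named at M06-2X/def2-TZVP in 22 pairs: at ωB97M-V/def2-TZVP the same member is lower in 21, the other in none, and the call is too close in 1; the pairs counted for the class include this pair.

If a further pair from the class is to be judged, the difference at ωB97M-V/def2-TZVP can be put equal to the one at M06-2X/def2-TZVP, a rule that is off by 0.3 kcal/mol or less eight times out of ten; in 21 of the 22 ranked pairs the lower member stays the same; for a single reaction energy the median shift is 1.0 kcal/mol: at least twice a difference's 0.1 kcal/mol; the 0.3 kcal/mol reflects how the differences scatter, not how accurate either level is.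

Held against that rule, this pair's difference changes by 0.1 kcal/mol, within the rule's 0.3 kcal/mol; the 4-cyanophenyl member stays the lower member, at M06-2X/def2-TZVP and at ωB97M-V/def2-TZVP.

How often such an estimate holds was counted on some computed cases of the class; for further cases it may hold less often.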